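On seeing the two structures, the forecaster thought of pairing: which end of one molecule should meet which end of the other.

The step as drawn is `CC(C)[C:4]#[N+:9][O-:6].CO[C:2]#[C:1]C>>CO[c:2]1[o:6][n:9][c:4](C(C)C)[c:1]1C`. As drawn, from left to right, this step is a 1,3-dipolar cycloaddition of a nitrile oxide to an alkyne. Partner A is `CC(C)[C:4]#[N+:9][O-:6]`, which bears C4, O6 and N9, and partner B is `C[C:1]#[C:2]OC`, which bears C1 and C2.

What can be read off the drawing? In partner A the carbon C4 carries the isopropyl group and is joined to N9, and N9 is joined to O6. In partner B the triple bond joins C1, which carries a methyl group, to C2, which carries the methoxy group. Two bonds form, C4-C1 and O6-C2. The product holds a ring of five atoms: C1, C2, O6, N9 and C4.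

Which ends should meet? The forecaster reasoned that the methoxy group on C2 would make C1 the electron-rich end of the alkyne. It reasoned that C4 should be the electrophilic end of the nitrile oxide and O6 the nucleophilic end. The forecaster concluded that C4 should pair with C1 and O6 with C2.

How high should the barrier be? The forecaster expected this match of the two partners to lower the barrier. It expected the bending of both partners to cost some energy. The isopropyl group beside the new carbon-carbon bond should nudge the barrier upward a little, the forecaster thought.

What should the transition state look like? The forecaster expected the building of the ring to release a great deal of energy. It reasoned that this release should push the transition state toward the reactant side. Both forming bonds should still be long at that point, and the transition state should be early.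

With these expectations laid out, the calculation can take the questions one at a time, starting with the energy.

The setting, unless another is named: electronic energy, ωB97M-V/def2-TZVP//B3LYP-D3(BJ)/def2-SVP, the gas phase, with a barrier measured from the complex of the two partners. Counted from the separated molecules, the calculation gives a barrier of 10.4 kcal/mol at B3LYP-D3(BJ)/def2-SVP in the gas phase, in electronic energy, above the separated molecules. Counted from the complex, the climb comes out as a barrier of 21.4 kcal/mol at ωB97M-V/def2-TZVP//B3LYP-D3(BJ)/def2-SVP in the gas phase, in electronic energy, above the complex of the two partners. The blind forecast of 13.0 kcal/mol for the barrier in electronic energy above the complex of the two partners at ωB97M-V/def2-TZVP//B3LYP-D3(BJ)/def2-SVP in the gas phase turned out 8.4 kcal/mol too low.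

What does reshaping the two molecules cost at the top of that climb? The electronic distortion energy of partner A at B3LYP-D3(BJ)/def2-SVP in the gas phase, 16.6 kcal/mol, is larger than that of partner B, 9.0 kcal/mol. Their contact at that point brings an electronic interaction energy of -15.3 kcal/mol between the two distorted partners at the transition state at B3LYP-D3(BJ)/def2-SVP in the gas phase.

And the far end of the path? Between the two minima stands a reaction energy of -86.8 kcal/mol at ωB97M-V/def2-TZVP//B3LYP-D3(BJ)/def2-SVP in the gas phase, in electronic energy, between the minima at the two ends of the path.

How long are the forming bonds at the saddle point? The optimised structure has C4-C1 measuring 2.24 Å at the transition state. The forecast of 2.15 Å for C4-C1 turned out 0.09 Å too short, which counts as a hit. The same structure has O6-C2 measuring 2.51 Å. The forecast of 2.35 Å for O6-C2 turned out 0.16 Å too short. For comparison, the finished ring has C4-C1 measuring 1.43 Å at the product end of the path and O6-C2 measuring 1.34 Å.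

How much charge has moved, and how far have the bonds come? Bond orders are Wiberg bond orders in the IAO basis and charges are IAO charges, at B3LYP-D3(BJ)/def2-SVP. Partner A has taken up 0.06 e of charge at the transition state, and partner B has given up 0.06 e of charge at the transition state. The new bonds show a bond order of 0.26 for C4-C1 at the transition state and a bond order of 0.15 for O6-C2. Inside the partners the computed values are a bond order of 1.37 for N9-O6, a bond order of 2.14 for C4-N9 and a bond order of 2.42 for C1-C2.

Measured against the whole path, C4-C1 stands at 21% of its change in bond order, and O6-C2 stands at 13% of its change in bond order. On average the two forming bonds stand at 17% of their change in bond order. The pair of new bonds gives a synchronicity of 0.77 at the transition state. Along the path the bonds change in one stage, and along the path C4-C1 changes before O6-C2. The blind forecast that the transition state would be early holds: this is an early transition state.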